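The reactant `C[C@H:6]1[CH:3]=[C:2](C2OCCO2)[CH2:5][S:1]1(=O)=O` is a five-membered ring. Sulfur S1 sits in the ring with two oxygens on it, and its two ring neighbours are C6 and C5. C6 bears a methyl group and one hydrogen, while C5 is a methylene end. Next to C6 stands C3, which carries one hydrogen, and next to C5 stands C2, which carries the dioxolane ring. C3 and C2 are joined by the one double bond of the ring. The dioxolane ring is attached through its carbon between the two oxygens, and none of its atoms appears among the reacting labels.

The reaction as drawn is `C[C@H:6]1[CH:3]=[C:2](C2OCCO2)[CH2:5][S:1]1(=O)=O>>C/[CH:6]=[CH:3]/[C:2](C1OCCO1)=[CH2:5].O=[S:1]=O`. The step drawn here, read from left to right, is a cheletropic loss of sulfur dioxide from a 3-sulfolene to a diene.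

Read from the two sides of the arrow, C6-S1 and C5-S1 break, and S1 leaves with both of its oxygens as `O=S=O`. The four carbons C6, C3, C2 and C5 remain in the diene `[CH2:5]=[C:2](/[CH:3]=[CH:6]/C)C1OCCO1`. In that drawn diene C6-C3 rises to a double bond, C2-C5 rises to a double bond, and C3-C2 drops to a single bond. The methyl group stays on C6, and the dioxolane ring stays on C2.

What should one expect from these structures? The forecaster reasoned that both carbon-sulfur bonds would go in a single event while the double bond shifted into the diene. It expected one smooth stage with no intermediate, since no second process would follow those cleavages. The forecaster argued that the two reacting carbons would differ. The bond from the secondary C6 to S1 should be the weaker one, and the character developing at C6 should be better stabilised than that at C5. C6-S1 was thought to change before C5-S1. The forecaster assumed that the parent ring would serve as a reference, and that the secondary carbon at C6 and the substituent at C2 should lower that barrier somewhat. The forecaster reasoned that trading carbon-sulfur bonds for a conjugated diene would leave the step uphill, so the transition state should be central.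

The path itself comes next. The bonds to look at on it are C6-S1 and C5-S1. The distance of each carbon from S1 and the bond order of each bond are the things to read at every point. The level is B3LYP-D3(BJ)/def2-SVP in the gas phase and the energies are given in electronic energy, unless something else is named; a barrier is counted from the minimum at the reactant end of the path. By bond order is meant the Wiberg bond order in the IAO basis.

What do the two carbon-sulfur bonds look like near the top of the climb? At 50% of the stretch of the path in which the bonds change the electronic energy at B3LYP-D3(BJ)/def2-SVP in the gas phase is 17.1 kcal/mol above the minimum at the reactant end of the path, with C6-S1 at 2.43 Å (bond order 0.29), C5-S1 at 2.17 Å (0.44). Where on this scale does the saddle point stand? The transition state comes at 51% of the stretch of the path in which the bonds change. On its position along the path, the blind forecast that the transition state would be central holds: judged by how far the bond changes have come, the transition state is central.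

How high is the climb to that saddle point? The calculation gives a barrier in electronic energy above the minimum at the reactant end of the path at B3LYP-D3(BJ)/def2-SVP in the gas phase that comes to 17.0 kcal/mol. Beside it stands a barrier in electronic energy above the minimum at the reactant end of the path at ωB97M-V/def2-TZVP//B3LYP-D3(BJ)/def2-SVP in the gas phase that comes to 31.2 kcal/mol. The blind forecast of 31.0 kcal/mol for the barrier in electronic energy above the minimum at the reactant end of the path at B3LYP-D3(BJ)/def2-SVP in the gas phase came out 14.0 kcal/mol too high.

Do the two carbon-sulfur bonds change together or one after the other? C6-S1 reaches half of its change at 44% of the stretch of the path in which the bonds change, and C5-S1 reaches half of its change at 54% of that stretch. As to the sequence of these two bonds, the blind forecast that C6-S1 would change before C5-S1 along the path has the numbers leaning in its favour: they put C6-S1 ahead, though not by enough on every measure for a firm call.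

The last point to read lies toward the close of that stretch. The same two distances and bond orders are the things to look at there. At 98% of the stretch of the path in which the bonds change the electronic energy at B3LYP-D3(BJ)/def2-SVP in the gas phase is 7.7 kcal/mol above the minimum at the reactant end of the path, with C6-S1 at 2.88 Å (bond order 0.05), C5-S1 at 2.78 Å (0.09). At 98% of that stretch the path is not yet at its end: the energy there lies 4.8 kcal/mol above the minimum at the product end of the path. The step as drawn comes with a reaction energy of 2.9 kcal/mol in electronic energy between the minima at the two ends of the path at B3LYP-D3(BJ)/def2-SVP in the gas phase. The blind forecast that the path would run in one stage holds: along the path the bonds change in one stage. With the geometries unchanged, a better level, ωB97M-V/def2-TZVP, gives this step a reaction energy of +15.5 kcal/mol.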